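Question: on the way from `[Cl:3][C:7][Cl:4]` and `[CH:1]#[C:9][Si](C)(C)C` to `C[Si](C)(C)C1=CC1(Cl)Cl`, which bonds change, how high is the barrier, and where on the path does the transition state lie?

Answer: start with what is drawn. C7 carries the two chlorine atoms Cl3 and Cl4 and no other substituent. In the second partner, C9 carries the trimethylsilyl group through its silicon atom, and C1 carries a hydrogen. C1 and C9 are joined by a triple bond on the left and by a double bond on the right. The bonds that form are C7-C1 and C7-C9. Both chlorine atoms stay on C7, and the trimethylsilyl group stays on C9. Nothing is lost from either partner, so the drawn product holds all the atoms of both. The product as drawn contains a three-membered ring with one double bond in it.

As drawn, from left to right, this step is an addition of a singlet carbene to an alkyne (a cyclopropene forms).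

From these structures one would expect C7 to act as an electrophile with a filled lone pair and an empty orbital. The forecaster reasoned that the two chlorines would donate into that empty orbital and temper C7. The forecaster argued that an alkyne would be less nucleophilic than an alkene, so a barrier should remain above the complex of the two partners. The forecaster thought that the carbene would come in unsymmetrically, so one new bond should run ahead of the other at the saddle point. It reasoned that C1, with only its hydrogen, would be open to attack. The three methyl groups around C9 should shield that carbon from a reagent that itself carries two chlorines. The forecaster expected C7-C1 to form first and C7-C9 to close behind it as the carbene swings into the ring. The forecaster expected a strongly exothermic ring closure, so the transition state should resemble the complex of the two partners and should lie early. The forecaster concluded that no intermediate and no second event would appear after the saddle point, so the path should run in one stage.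

Now for the path itself. For what comes next, unless something else is named, an energy here is an electronic energy at B3LYP-D3(BJ)/def2-SVP in the gas phase, and a barrier is counted from the complex of the two partners. In the same way, by bond order is meant the Wiberg bond order in the IAO basis, by charge the IAO charge.

Three atoms deserve attention along the path: C7, C1 and C9. The quantities to read are the two distances from the carbene carbon to the alkyne carbons and the bond orders across them.

27% into the stretch of the path in which the bonds change, the electronic energy at B3LYP-D3(BJ)/def2-SVP in the gas phase stands at 2.7 kcal/mol above the complex of the two partners; C7-C1 is 2.69 Å long (bond order 0.19), C7-C9 is 2.27 Å long (0.21).

Where does the transition state lie? The transition state lies at 41% of the stretch of the path in which the bonds change.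

How high is it? The saddle point carries a barrier of 3.6 kcal/mol in electronic energy above the complex of the two partners at B3LYP-D3(BJ)/def2-SVP in the gas phase. Right beside it stands a barrier of 7.6 kcal/mol in electronic energy above the complex of the two partners at ωB97M-V/def2-TZVP//B3LYP-D3(BJ)/def2-SVP in the gas phase.

On the height of the saddle point, the blind forecast of 8.0 kcal/mol for the barrier in electronic energy above the complex of the two partners at B3LYP-D3(BJ)/def2-SVP in the gas phase lies 4.4 kcal/mol over the calculated value. As for its position, the blind forecast that the transition state would be early holds: judged by how far the bond changes have come, the transition state is early.

Do the two new bonds change together or one after the other? C7-C1 reaches half of its change at 54% of the stretch of the path in which the bonds change, and C7-C9 reaches half of its change at 47% of that stretch. The blind forecast that C7-C1 would change before C7-C9 along the path is one that the numbers lean against: they put C7-C9 ahead, though not by enough on every measure for a firm call.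

The course of the whole change comes next: the forecast that the path would run in one stage holds: along the path the bonds change in one stage.

Now the same two contacts at a point beyond the transition state.

97% into the stretch of the path in which the bonds change, the electronic energy at B3LYP-D3(BJ)/def2-SVP in the gas phase stands at 42.7 kcal/mol below the complex of the two partners; C7-C1 is 1.67 Å long (bond order 0.92), C7-C9 is 1.47 Å long (0.99).

At 97% of that stretch the path is not yet at its end: the energy there lies 21.5 kcal/mol above the minimum at the product end of the path. The calculation gives a -64.2 kcal/mol reaction energy in electronic energy between the minima at the two ends of the path at B3LYP-D3(BJ)/def2-SVP in the gas phase.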